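What can be read off the drawings before any energy is known? The diene partner is furan, `o1[cH:2][cH:1][cH:6][cH:3]1`: a five-membered ring in which C2 and C3 both sit next to the ring oxygen, with C1 and C6 between them. The other partner is `O=C/[CH:5]=[CH:8]/c1ccco1`. Its alkene carbon C5 bears the aldehyde group, and C8 bears a furyl ring. In the product `O=C[C@@H:5]1[C@H:2]2O[C@H:3]([CH:6]=[CH:1]2)[C@H:8]1c1ccco1` the bonds C2-C5 and C3-C8 are new bonds. C2-C1 drops to a single bond, C6-C3 drops to a single bond and C5-C8 drops to a single bond, while C1-C6 rises to a double bond. The ring oxygen ends as a bridge between C2 and C3. At the saddle point the reacting atoms form a ring of six, in the endo shape, with the aldehyde's carbonyl group s-cis to the reacting C5-C8 double bond.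

How high should the climb be? The forecaster reasoned that the aldehyde group pulls electron density out of the alkene and so lets furan react at all. It reasoned that the furyl group would partly offset this help. The forecaster thought furan a reluctant diene because it would give up its delocalization on the way. The barrier was therefore expected to lie a bit above that of a simple enal with this diene. For the reaction energy the forecaster argued that two new single bonds in place of two pi bonds should pay. It reasoned that the lost delocalization of furan and of the enal would consume much of that gain.

Before any value can be quoted, its convention has to be known: energies are given in electronic energy at ωB97M-V/def2-TZVP//B3LYP-D3(BJ)/def2-SVP in the gas phase, unless something else is named, and a barrier is counted from the separated molecules. With that fixed, the saddle point stands at a barrier in electronic energy above the separated molecules at ωB97M-V/def2-TZVP//B3LYP-D3(BJ)/def2-SVP in the gas phase that comes to 21.1 kcal/mol. On the height, the blind forecast of 22.0 kcal/mol for the barrier in electronic energy above the separated molecules at ωB97M-V/def2-TZVP//B3LYP-D3(BJ)/def2-SVP in the gas phase lies 0.9 kcal/mol over the calculated value and counts as a hit. The product side closes with a reaction energy in electronic energy between the separate, relaxed molecules of the two sides at ωB97M-V/def2-TZVP//B3LYP-D3(BJ)/def2-SVP in the gas phase that comes to -6.0 kcal/mol. The blind forecast of -9.0 kcal/mol for the reaction energy in electronic energy between the separate, relaxed molecules of the two sides at ωB97M-V/def2-TZVP//B3LYP-D3(BJ)/def2-SVP in the gas phase lies 3.0 kcal/mol under the calculated value.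

From where else can one count? The two partners form a complex ahead of the saddle point, and from there the calculation finds a barrier in electronic energy above the complex of the two partners at ωB97M-V/def2-TZVP//B3LYP-D3(BJ)/def2-SVP in the gas phase that comes to 23.6 kcal/mol. At the level of the geometry itself, counted from the complex of the two partners the barrier in electronic energy at B3LYP-D3(BJ)/def2-SVP in the gas phase is 4.5 kcal/mol higher than counted from the separated molecules. Keep basis-set superposition in mind: with a double-zeta basis, partners that sit close use each other's basis functions, so the complex and the saddle point both come out a few kcal/mol too low relative to the separated molecules.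

What do other levels make of the same geometries? Side by side, the barrier in electronic energy above the separated molecules in the gas phase, always with the saddle point and the minima on both sides as optimised at B3LYP-D3(BJ)/def2-SVP, comes to 20.0 kcal/mol at B3LYP-D3(BJ)/def2-SVP, 18.4 kcal/mol at M06-2X/6-31G(d), 22.3 kcal/mol at M06-2X/def2-TZVP, 18.9 kcal/mol at PBE0-D3(BJ)/def2-TZVP and 21.1 kcal/mol at ωB97M-V/def2-TZVP. Against the geometry's own level, going from B3LYP-D3(BJ)/def2-SVP to M06-2X/6-31G(d)//B3LYP-D3(BJ)/def2-SVP, in electronic energy in the gas phase, lowers the barrier, counted from the separated molecules, by 1.6 kcal/mol. With the other basis, going from B3LYP-D3(BJ)/def2-SVP to M06-2X/def2-TZVP//B3LYP-D3(BJ)/def2-SVP, in electronic energy in the gas phase, raises the barrier, counted from the separated molecules, by 2.3 kcal/mol.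

What does a surrounding medium do? For toluene, going from the gas phase to the SMD (solvation model based on density) continuum model of toluene at B3LYP-D3(BJ)/def2-SVP, in electronic energy, moves the barrier, counted from the separated molecules, by 0.8 kcal/mol, which counts as about the same. For acetonitrile, going from the gas phase to the SMD (solvation model based on density) continuum model of acetonitrile at B3LYP-D3(BJ)/def2-SVP, in electronic energy, moves the barrier, counted from the separated molecules, by 0.7 kcal/mol, which counts as about the same.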